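Start with the drawing. In `[CH2:9]=[S+:2][O-:8].C[C:3](C)=[CH:6]C(F)F>>C[C:3]1(C)[CH2:9][S:2][O:8][C@@H:6]1C(F)F` the alkene carbon C3 carries two methyl groups, and its neighbour C6 carries one hydrogen and the group that varies. That group is difluoromethyl in the alkene `C[C:3](C)=[CH:6]C(F)F` and trifluoromethyl in the alkene `C[C:3](C)=[CH:6]C(F)(F)F`. The other partner, `[CH2:9]=[S+:2][O-:8]`, is common to both reactions and has the methylene carbon C9 on S2, with O8 as its other end. The new bonds are C9-C3 and O8-C6. In the same step C3-C6 drops to a single bond and C9-S2 drops to a single bond. The drawn product has a five-membered ring of C3, C9, S2, O8 and C6. The varied group stands on C6, one end of the new bond O8-C6. The one change: a hydrogen on the carbon attached to C6 in the difluoromethyl group becomes a fluorine in the trifluoromethyl group.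

From these structures the forecaster pictured the alkene as the electron-poor partner. The forecaster reasoned that the barrier would depend on how well the filled orbital of the dipole suited the empty orbital of the alkene. Any group lowering that empty orbital should then lower the barrier. The forecaster judged that the trifluoromethyl group would withdraw electrons more strongly than the difluoromethyl group. That alkene would then be the better acceptor and should have the lower barrier. The forecaster judged that one extra fluorine on this group would give a gap of limited size in favour of the trifluoromethyl member.

What follows is electronic energy at ωB97M-V/def2-TZVP on geometries from B3LYP-D3(BJ)/def2-SVP in the gas phase wherever nothing else is named, with each barrier counted from the separated molecules. The blind forecast that the trifluoromethyl member would have the lower barrier does not hold: the barrier in electronic energy above the separated molecules at ωB97M-V/def2-TZVP//B3LYP-D3(BJ)/def2-SVP in the gas phase for the trifluoromethyl member, 23.9 kcal/mol, is higher than that for the difluoromethyl member, 21.6 kcal/mol. As for the size, the blind forecast of 1.5 kcal/mol for the gap by which the trifluoromethyl member would lie below the other, both barriers taken in electronic energy above the separated molecules at ωB97M-V/def2-TZVP//B3LYP-D3(BJ)/def2-SVP in the gas phase, came out 3.8 kcal/mol too large. In the calculation, the barrier in electronic energy above the separated molecules at ωB97M-V/def2-TZVP//B3LYP-D3(BJ)/def2-SVP in the gas phase of the difluoromethyl member lies 2.3 kcal/mol below that of the trifluoromethyl member.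

Next question: what do the bonds look like at each transition state, taking O8-C6 on the varied carbon and then C9-C3? The bond orders are of Wiberg's kind, in the IAO basis, at B3LYP-D3(BJ)/def2-SVP. The two members are about the same in the mean share of their change in bond order that the two forming bonds have made, the share of its change in bond order that C9-C3 has made, the share of its change in bond order that O8-C6 has made and the synchronicity, all at the transition state. On the position along the path, the transition state is early in both members.

Now the far end of the step, the relaxed products: the reaction energy in electronic energy between the separate, relaxed molecules of the two sides at ωB97M-V/def2-TZVP//B3LYP-D3(BJ)/def2-SVP in the gas phase for the difluoromethyl member, -35.6 kcal/mol, is lower than that for the trifluoromethyl member, -33.4 kcal/mol. The two members also have barriers at the geometry's own level: the barrier in electronic energy above the separated molecules at B3LYP-D3(BJ)/def2-SVP in the gas phase for the trifluoromethyl member, 11.5 kcal/mol, is higher than that for the difluoromethyl member, 9.2 kcal/mol.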